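`CC(C)(c1ccc(Br)cc1)[C:8]#[CH:6].Cl[B:2](Cl)[Cl:3]`

The bonds to be made and broken are C6-B2, C8-Cl3 and B2-Cl3, in the reaction `CC(C)(c1ccc(Br)cc1)[C:8]#[CH:6].Cl[B:2](Cl)[Cl:3]>>CC(C)(c1ccc(Br)cc1)/[C:8](=[CH:6]/[B:2](Cl)Cl)[Cl:3]`. The step drawn here, read from left to right, is a haloboration of an alkyne, boron and the halogen adding to one side over four centres. The organic reactant is a terminal alkyne: C6 carries a hydrogen and is triple-bonded to C8, and C8 is attached to a carbon that bears two methyl groups and a para-bromophenyl ring. The second reactant is boron trichloride, in which B2 holds three chlorine atoms, Cl3 among them, and has no bond to carbon. The product side shows a single molecule, an alkenyl dichloroborane, which contains every atom of both reactants. Two bonds are new in it. C6-B2 forms between the terminal alkyne carbon and boron, and C8-Cl3 forms between the internal alkyne carbon and chlorine. One bond breaks, B2-Cl3, and Cl3 passes from boron to C8. C6-C8, a triple bond in the alkyne, is drawn as a double bond in the product. In the product, C6 bears its hydrogen and B2, while C8 bears Cl3 and the carbon with the two methyl groups and the ring. B2 has three neighbours as drawn: C6 and two chlorine atoms. The drawn double bond has a defined geometry, with B2 and Cl3 cis to each other and B2 trans to the carbon that carries the methyl groups and the ring. Both levels are run on one set of geometries, from B3LYP-D3(BJ)/def2-SVP; reaction energies are differences between the separate, relaxed molecules of the two sides; electronic energies in the gas phase are used throughout. The reaction energy of this step is -23.7 kcal/mol at B3LYP-D3(BJ)/def2-SVP, -19.4 kcal/mol at ωB97M-V/def2-TZVP; that is a shift of +4.3 kcal/mol. Over 87 counted steps of this class, the median shift is +4.0 kcal/mol and eight of ten fall between +3.0 kcal/mol and +4.4 kcal/mol; among those counted, this step lies inside that span. For a further step in this class, the class's rule gives that step's reaction energy at ωB97M-V/def2-TZVP as the one at B3LYP-D3(BJ)/def2-SVP plus 4.0 kcal/mol, allowing 1.0 kcal/mol, as far as that span reaches from the median; what the margin covers is the shift's spread among the counted steps, not the error of either level. Applied to this step, the rule turns -23.7 kcal/mol into -19.7 kcal/mol (plus 4.0 kcal/mol); the calculation at ωB97M-V/def2-TZVP has -19.4 kcal/mol; the two values lie 0.3 kcal/mol apart, inside the margin; without the median shift the two values lie 4.3 kcal/mol apart.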